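The groups on the reacting atoms can be read straight off the drawing: `C[N:8]([C:3](c1cccc(Cl)c1)=[O:9])[SiH:1](C)C>>C/[N:8]=[C:3](\c1cccc(Cl)c1)[O:9][SiH:1](C)C`. The step drawn here, read from left to right, is a 1,3-shift of a silyl group from nitrogen to oxygen. The reacting atoms are Si1, N8, C3 and O9. The reactant is an amide with silicon on its nitrogen, and it carries no formal charge. N8 bears three groups: a methyl group, the carbonyl carbon C3 and the silicon Si1. Si1 bears one hydrogen and two methyl groups besides N8. C3 bears a phenyl ring, with a chlorine meta to the ring carbon joined to C3, and it holds the double bond to O9. The Si1-N8 bond breaks, and C3-O9 drops to a single bond. In the product, the Si1-O9 bond forms, so O9 now bears the dimethylsilyl group. N8-C3 rises to a double bond, so N8 now bears only that double bond and its methyl group, and C3 bears the phenyl ring, O9 by a single bond and N8 by a double bond. Counted from the reactant at its lowest located minimum: electronic energies, gas phase, geometries from B3LYP-D3(BJ)/def2-SVP throughout. The barrier of this step: 14.4 kcal/mol at B3LYP-D3(BJ)/def2-SVP; 14.2 kcal/mol at B3LYP-D3(BJ)/def2-TZVP; the move, -0.2 kcal/mol. Of its class 185 steps are computed alike: for them that move has a median of -0.5 kcal/mol, and eight of ten lie between -0.9 kcal/mol and -0.2 kcal/mol: this step lies at the upper edge of that span. For a next step computed alike expect the barrier at B3LYP-D3(BJ)/def2-TZVP within 0.4 kcal/mol of its barrier at B3LYP-D3(BJ)/def2-SVP plus the class's median: it held in eight of ten or more of these steps. Taken as it is, this step's barrier at B3LYP-D3(BJ)/def2-SVP misses the one at B3LYP-D3(BJ)/def2-TZVP by 0.2 kcal/mol; once the median is added the distance is 0.3 kcal/mol (the sum: 13.9 kcal/mol): within the allowance; here the barrier at B3LYP-D3(BJ)/def2-SVP taken as it is lies nearer than the sum. This step is itself among the 185 steps counted.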